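Which bonds have to be made and broken, atom by atom, in `CN1[CH2:7][C:1](c2ccc(F)cc2)=[C:8](C)[CH2:3]1>>Cn1[cH:7][c:1](-c2ccc(F)cc2)[c:8](C)[cH:3]1.[H][H]`?

H7-H3 has to form, while H7-C7 and C3-H3 have to break. As drawn, from left to right, this step is a loss of dihydrogen from a five-membered ring (a 1,4-elimination across the ring). The molecule on the left is a dihydropyrrole, whose ring runs from the nitrogen through C7, C1, C8 and C3 back to the nitrogen. That nitrogen carries a methyl group. C1 and C8 share the one double bond drawn in the ring. C1 carries a para-fluorophenyl group, with the fluorine para to the bond that joins this aryl ring to C1, and C8 carries a methyl group. The reacting carbons are C7 and C3, the two ring carbons bonded to the nitrogen. Each is a methylene carbon: C7 holds H7 and a further hydrogen, and C3 holds H3 and a further hydrogen. C7 is bonded to C1, and C3 is bonded to C8. The right side holds two molecules: dihydrogen, made of H7 and H3, and a pyrrole in which C7 and C3 each carry one hydrogen. In that pyrrole, C7-C1 and C8-C3 gain double-bond character, and C1-C8 drops to a single bond.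

Only the level of the energy changes: the geometries are those of B3LYP-D3(BJ)/def2-SVP; a reaction energy is the difference between the separate, relaxed molecules of the two sides; the comparison is of electronic energies in the gas phase. From B3LYP/def2-SVP to B3LYP-D3(BJ)/def2-SVP this step's reaction energy goes from 4.1 kcal/mol to 6.2 kcal/mol: a shift of +2.1 kcal/mol. Among the 210 steps counted for this class, the shift has a median of +1.7 kcal/mol, eight of ten from +1.4 kcal/mol to +2.1 kcal/mol; this step, one of those counted, lies at the upper end of that span. Given a further step of the class, the class's rule gives its reaction energy at B3LYP-D3(BJ)/def2-SVP as the one at B3LYP/def2-SVP plus 1.7 kcal/mol, with a margin of 0.4 kcal/mol (how far the span above reaches from its median); what the margin covers is the shift's spread among the counted steps, not the error of either level. This step by the rule: 4.1 kcal/mol plus 1.7 kcal/mol comes to 5.8 kcal/mol, where B3LYP-D3(BJ)/def2-SVP gives 6.2 kcal/mol; 0.4 kcal/mol apart, inside the margin.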